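The bonds that form and break in this step all lie at the cobalt centre of an alkene hydride complex: `[CoH:5]<-1(<-[C-]#[O+])(<-[C-]#[O+])(<-[C-:2]#[O+])<-[CH2:4]=[CH:3]1[C@H](C1C(CC2(CCCCCC2)OC=1O)=O)c1ccccc1>>[Co:5]([CH2:4][CH2:3][C@@H](c1ccccc1)C1=C(OC2(CC1=O)CCCCCC2)O)(<-[C-]#[O+])(<-[C-]#[O+])<-[C-:2]#[O+]`

C3-H5 forms while Co5-H5 and Co5-C3 turn into an agostic contact. The step is a hydride shift from cobalt to the inner carbon of a bound alkene. An arrow shows a ligand atom that lends electrons to the metal, and arrows from neighbouring carbons stand together for one side-on hold. Behind the geometries and energies stands OrbMol v2, which is a neural network potential; OrbMol v2 imitates ωB97M-V/def2-TZVPD, and a small network trained at that level on similar steps corrected geometries and energies alike. The ligands on Co5 at the start include three carbon monoxide ligands, together with the hydride H5 and the alkene C3-C4 held side-on. C4 is the terminal methylene carbon of that alkene. C3 carries a carbon bearing a phenyl ring and a hydroxy pyranone ring, and that pyranone is joined in spiro fashion to a cycloheptane ring. The end of the drawing is an alkyl complex with C4 on Co5 and the organic group otherwise unchanged.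

Several matters stay open in the drawing. What holds H5 and C3 at the end? The drawing leaves it out, but at the end H5 and C3 are still held by Co5, an agostic contact. How does the alkene stand against the metal hydride bond? The alkene starts turned across the bond from Co5 to H5 and has not fully lined up at the saddle point. Where does the carbonyl carbon C2 sit on the metal? At the start C2 stands opposite H5 on Co5, and at the end it stands beside H5. Which spin state applies? All three points were computed as singlets.

The lengths then trace the path. How far does the hydrogen travel? C3-H5 passes from 1.68 Å in the transition state to 1.17 Å in the second minimum. What does the metal hydride bond do meanwhile? Co5-H5 goes from 1.47 Å through 1.49 Å in the transition structure to 1.73 Å. How does the metal hold on C3 respond? Co5-C3 runs from 2.09 Å in the first minimum to 2.14 Å at the saddle and to 2.22 Å in the second minimum. What becomes of the alkene bond? C3-C4 moves from 1.39 Å in the first minimum to 1.40 Å in the transition state and to 1.50 Å in the second minimum. Does the metal keep C4? Co5-C4 is 2.07 Å in the transition state and 1.97 Å in the second minimum. How does the carbonyl ligand on C2 respond? In the first minimum Co5-C2 is 1.85 Å, at the saddle point 1.79 Å, in the second minimum 1.79 Å. What shape does the moving unit take at the transition state? The angle C4-Co5-H5 is 86° in the transition state, and the angle Co5-H5-C3 is 85° at the saddle point.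

What does the step cost? The measure is gas-phase electronic energy, from the starting minimum. The path from the first minimum carries an 8.5 kcal/mol barrier. The barrier belongs to one initial conformer. The step ends 1.4 kcal/mol above its start, and the second minimum faces a barrier that comes to 7.1 kcal/mol for the way back. Electronic energies contain no zero-point energy, and a hydrogen moves in this step. Forms with the ligands rearranged were not computed, and no other reactive group of the molecule was tried. The other steps of the cycle were not computed. The drawing fixed which carbon ends on cobalt, and the calculation did not choose it.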